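`C1(C)C(=O)C[C@@H]2[C@@H](C=1)[C@H](C(C)C)C[CH2:6][C@@:7]2([O:1][C:4](C)=[O:5])C`

Anyone handed only the structures looks straight at C7, the ring carbon that bears a methyl group and the acetate oxygen O1: `C1(C)C(=O)C[C@@H]2[C@@H](C=1)[C@H](C(C)C)C[CH2:6][C@@:7]2([O:1][C:4](C)=[O:5])C>>C[C:4]([OH:5])=[O:1].[C:7]1(=[CH:6]C[C@@H](C(C)C)[C@H]2[C@H]1CC(C(=C2)C)=O)C`. In kind, the step is a loss of acetic acid from an acetate. The reactant is built on two fused six-membered carbon rings. One ring holds a ketone beside a double bond, and the other holds an isopropyl group, the acetate and its neighbour C6, a ring methylene that carries H6. As drawn, O5-H6 forms, while O1-C7 and C6-H6 break. C4-O5 turns into a single bond, C4-O1 turns into a double bond, and C7-C6 becomes double, which leaves acetic acid and a ring alkene as the products.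

The forecaster reasoned that a tertiary carbon like C7 could carry considerable positive charge. It pictured a transition state like an ion pair, with the departing acetate holding the negative charge spread over O1 and O5. The forecaster expected O1-C7 to stretch well beyond what a primary ester would show. The forecaster pictured H6 roughly in the middle of its transfer, perhaps slightly nearer to O5. It reasoned that the basic, carboxylate-like O5 would pull H6 from a carbon turning acidic next to the cationic centre. For the barrier, the forecaster reasoned that simple tertiary acetates needed high temperatures, though lower ones than primary acetates. It also expected the free energy barrier to lie close to the enthalpic one, since the entropy change on reaching a tight cyclic arrangement should be small.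

Now to the calculation. OrbMol v2 (a neural network potential) gave both energies and geometries. The potential was fitted to ωB97M-V in def2-TZVPD. A small network trained on like steps at the potential's target DFT level corrected the electronic energies. For what comes next, gas-phase free energy (low modes after Grimme, 1 atm and 298 K) is meant, counted from the reactant-side minimum. For this step the computation gives a 36.1 kcal/mol barrier. The blind forecast of 38.0 kcal/mol for the barrier ended up 1.9 kcal/mol too high. The overall step has an energy of reaction of 4.8 kcal/mol between the minima at either end, the products staying together as one complex. The path was traced from a single starting conformer.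

The geometry comes next, and for it GFN2-xTB supplied the Wiberg bond orders. Around C4 the transition state has a C4-O5 bond order of 1.42 in the transition structure and a C4-O1 bond order of 1.51. Between the two ring carbons it has a C7-C6 bond order of 1.34.

The carbon that gives up its hydrogen is the next place to look. The reactant has C6-H6 at 1.09 Å at the path's start. The transition state has C6-H6 at 1.26 Å in the transition structure, with a C6-H6 bond order of 0.53.

Then comes the bond to the leaving oxygen. The reactant has O1-C7 measuring 1.46 Å at the path's start. The transition state shows an O1-C7 bond order of 0.18 in the transition state and an O1-C7 distance of 2.22 Å at the saddle. The guess of 2.30 Å for O1-C7 was 0.08 Å too long.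

That leaves the new bond to hydrogen. The acetic acid of the product has O5-H6 at 0.98 Å in the path's last minimum. The transition state shows an O5-H6 bond order of 0.27 at the transition state and an O5-H6 distance of 1.42 Å at the saddle. The guess of 1.30 Å for O5-H6 came out 0.12 Å too short. Thermal terms stem from the potential without the correction.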